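In `CC(=O)N[c:6]1o[cH:5][cH:3][cH:4]1.CC/[CH:9]=[N:8]/C>>CC[C@@H:9]1[C@H:5]2O[C@:6](NC(C)=O)([CH:4]=[CH:3]2)[N:8]1C`, an acetamido group stands on C6 of the furan, next to the ring oxygen, and C5, the other carbon bonded to that oxygen, carries only hydrogen. On the imine, C9 carries an ethyl group and N8 a methyl group. C5-C9 and C6-N8 are the two new bonds, so C6 ends up joined to the ring oxygen, the amide nitrogen and N8. C3-C4 rises to a double bond, while C5-C3, C4-C6 and C9-N8 each drop to a single bond. The step drawn here, read from left to right, is a hetero-Diels-Alder reaction of a diene with a heterodienophile. The reacting atoms form a ring of six atoms at the transition state, which is endo with respect to the ethyl group.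

The forecaster reasoned that the amide nitrogen would push electron density into the ring. It thought the imine, with only alkyl groups on carbon and nitrogen, would be a weak partner. The forecaster judged that the furan would be a reluctant diene, since its ring delocalization had to be surrendered. It reasoned that trading two pi bonds for two sigma bonds would pay. The forecaster expected the lost ring delocalization and the lost amide conjugation to eat into that gain. The forecaster concluded that the weak partner would keep the barrier up and that the reaction would run downhill.

What follows is electronic energy at ωB97M-V/def2-TZVP on geometries from B3LYP-D3(BJ)/def2-SVP in the gas phase, with each barrier counted from the separated molecules, wherever nothing else is named. The calculation gives a 28.8 kcal/mol barrier in electronic energy above the separated molecules at ωB97M-V/def2-TZVP//B3LYP-D3(BJ)/def2-SVP in the gas phase. For the barrier, the blind forecast of 27.0 kcal/mol for the barrier in electronic energy above the separated molecules at ωB97M-V/def2-TZVP//B3LYP-D3(BJ)/def2-SVP in the gas phase came out 1.8 kcal/mol too low, which counts as a hit.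

Now the vibrations enter, and the first stop is a 30.7 kcal/mol barrier in electronic energy with zero-point energy above the separated molecules at ωB97M-V/def2-TZVP//B3LYP-D3(BJ)/def2-SVP in the gas phase. Enthalpy brings a 29.5 kcal/mol barrier in enthalpy above the separated molecules at ωB97M-V/def2-TZVP//B3LYP-D3(BJ)/def2-SVP in the gas phase. Free energy brings a 45.8 kcal/mol barrier in free energy (harmonic, 1 atm) above the separated molecules at ωB97M-V/def2-TZVP//B3LYP-D3(BJ)/def2-SVP in the gas phase. The treatment of low modes after Grimme gives each vibration an entropy between that of a harmonic oscillator and that of a free rotor, closer to the rotor the softer the vibration, and it leaves zero-point energy and enthalpy harmonic. That treatment yields a 45.6 kcal/mol barrier in free energy (low modes after Grimme, 1 atm) above the separated molecules at ωB97M-V/def2-TZVP//B3LYP-D3(BJ)/def2-SVP in the gas phase. A change of standard state yields a 43.9 kcal/mol barrier in free energy (harmonic, 1 M) above the separated molecules at ωB97M-V/def2-TZVP//B3LYP-D3(BJ)/def2-SVP in the gas phase. The same change with the low-mode treatment yields a 43.7 kcal/mol barrier in free energy (low modes after Grimme, 1 M) above the separated molecules at ωB97M-V/def2-TZVP//B3LYP-D3(BJ)/def2-SVP in the gas phase.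

The next thing to vary is the method, on unchanged geometries. On the geometries optimised at B3LYP-D3(BJ)/def2-SVP, the saddle point's and those of the minima on both sides, the barrier in electronic energy above the separated molecules in the gas phase comes to 25.6 kcal/mol at B3LYP-D3(BJ)/def2-SVP, 36.6 kcal/mol at B3LYP/6-31G(d), 30.1 kcal/mol at M06-2X/def2-TZVP, 22.7 kcal/mol at PBE0-D3(BJ)/def2-SVP and 28.8 kcal/mol at ωB97M-V/def2-TZVP. Set against the geometry's own level, going from B3LYP-D3(BJ)/def2-SVP to B3LYP/6-31G(d)//B3LYP-D3(BJ)/def2-SVP, in electronic energy in the gas phase, raises the barrier, counted from the separated molecules, by 11.0 kcal/mol. In the same comparison, going from B3LYP-D3(BJ)/def2-SVP to M06-2X/def2-TZVP//B3LYP-D3(BJ)/def2-SVP, in electronic energy in the gas phase, raises the barrier, counted from the separated molecules, by 4.5 kcal/mol, and going from B3LYP-D3(BJ)/def2-SVP to PBE0-D3(BJ)/def2-SVP//B3LYP-D3(BJ)/def2-SVP, in electronic energy in the gas phase, lowers the barrier, counted from the separated molecules, by 2.9 kcal/mol.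

The last setting to vary is the surrounding medium. Going from the gas phase to a conductor-like polarizable continuum model of acetonitrile at B3LYP-D3(BJ)/def2-SVP, in electronic energy, raises the barrier, counted from the separated molecules, by 1.8 kcal/mol, and going from the gas phase to the SMD (solvation model based on density) continuum model of acetonitrile at B3LYP-D3(BJ)/def2-SVP, in electronic energy, raises the barrier, counted from the separated molecules, by 1.4 kcal/mol. Going from the gas phase to a conductor-like polarizable continuum model of toluene at B3LYP-D3(BJ)/def2-SVP, in electronic energy, moves the barrier, counted from the separated molecules, by 0.9 kcal/mol: the two values count as about the same, and going from the gas phase to the SMD (solvation model based on density) continuum model of toluene at B3LYP-D3(BJ)/def2-SVP, in electronic energy, moves the barrier, counted from the separated molecules, by 1.0 kcal/mol: the two values count as about the same.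

That leaves where the step leads. The step has a -3.9 kcal/mol reaction energy in electronic energy between the separate, relaxed molecules of the two sides at ωB97M-V/def2-TZVP//B3LYP-D3(BJ)/def2-SVP in the gas phase. The blind forecast of -9.0 kcal/mol for the reaction energy in electronic energy between the separate, relaxed molecules of the two sides at ωB97M-V/def2-TZVP//B3LYP-D3(BJ)/def2-SVP in the gas phase came out 5.1 kcal/mol too low. The path shows a 1.8 kcal/mol reaction energy in electronic energy between the minima at the two ends of the path at ωB97M-V/def2-TZVP//B3LYP-D3(BJ)/def2-SVP in the gas phase. The geometry's own level shows a 9.2 kcal/mol reaction energy in electronic energy between the minima at the two ends of the path at B3LYP-D3(BJ)/def2-SVP in the gas phase.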